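`c1ccc([N+:3](=[CH2:6])[O-:1])cc1.N#CC[C:2]#[CH:9]>>N#CC[C:2]1=[CH:9][O:1][N:3](c2ccccc2)[CH2:6]1`

`COC(=O)C[N+:3](=[CH2:6])[O-:1].N#CC[C:2]#[CH:9]>>COC(=O)C[N:3]1[CH2:6][C:2](CC#N)=[CH:9][O:1]1`

The two reactions shown share their class: either one, taken from left to right as drawn, is a 1,3-dipolar cycloaddition of a nitrone to an alkyne.

The single change between the two drawings is the group on N3: a benzene ring in the phenyl member, a methylene carrying a methyl ester in the (methoxycarbonyl)methyl member. On the left-hand side of each reaction stand two separate molecules. One is the nitrone, in which C6 is a methylene carbon doubly bonded to N3, and N3 bears O1; N3 is drawn with a positive charge and O1 with a negative one. The other is the alkyne, the same molecule in both members: C9 is the terminal carbon with its hydrogen, and C2 carries a methylene that bears the cyano group. On the right-hand side stands one uncharged molecule with a ring of five atoms: C2, C9, O1, N3 and C6. For both members the new bonds are C6-C2 and O1-C9. C6-N3 drops to a single bond, and C2-C9, a triple bond on the left-hand side, is a double bond on the right-hand side. The changed group sits directly on N3, an atom whose bonds change, on each side of the reaction. In the ring, N3 stands between O1 and C6.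

At neither level is a structure relaxed again: reactants and products stand as optimised at B3LYP-D3(BJ)/def2-SVP; both reaction energies are defined alike: the difference between the separate, relaxed molecules of the two sides, with the left-hand side subtracted; the reaction energies compared are electronic ones, for the gas phase; lower means more negative or less positive, and a lower member is named only where the two differ by more than 1.0 kcal/mol. The reaction energies at B3LYP/def2-SVP are -51.2 kcal/mol (the phenyl member) and -48.2 kcal/mol (the (methoxycarbonyl)methyl member): the phenyl member is lower in reaction energy by 3.0 kcal/mol. The phenyl member's reaction energy at B3LYP-D3(BJ)/def2-SVP amounts to -56.8 kcal/mol, the (methoxycarbonyl)methyl member's to -57.3 kcal/mol: a difference of 0.5 kcal/mol, too close to call. Run the (methoxycarbonyl)methyl member's reaction forwards and the phenyl member's backwards, on paper: the energy of that exchange is the (methoxycarbonyl)methyl member's reaction energy less the phenyl member's. From B3LYP/def2-SVP to B3LYP-D3(BJ)/def2-SVP, -5.6 kcal/mol is the shift of the phenyl member's reaction energy and -9.1 kcal/mol that of the (methoxycarbonyl)methyl member's; the difference was +3.0 kcal/mol and becomes -0.5 kcal/mol: a change of 3.5 kcal/mol. For this class the count runs over 301 pairs, which draw on 307 reactions: a reaction energy shifts by 6.6 kcal/mol in the median, a difference by 0.6 kcal/mol (sizes only); eight in ten differences change by 1.3 kcal/mol at most; 211 pairs can be ranked at B3LYP/def2-SVP, and at B3LYP-D3(BJ)/def2-SVP the ranking is unchanged in 178, reversed in none and lost, as too close, in 33; this pair is part of that count. If a further pair from the class is to be judged, take the difference at B3LYP-D3(BJ)/def2-SVP to be its value at B3LYP/def2-SVP: within 1.3 kcal/mol of that value eight times out of ten; in 178 of the 211 ranked pairs the lower member stays the same; one reaction energy alone shifts by 6.6 kcal/mol in the median, at least double the 0.6 kcal/mol of a difference; what is measured is the change of level, not the error of either level. Carried over unchanged, this pair's difference would be off by 3.5 kcal/mol, outside the 1.3 kcal/mol allowed; and a ranking is possible at B3LYP/def2-SVP (the phenyl member lower) but not at B3LYP-D3(BJ)/def2-SVP.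

How often such an estimate holds was counted on some computed cases of the class; for further cases it may hold less often.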